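The reactant `O=[C:10]1[O:3][C@H:1]2[CH:7]=[CH:11][C@:6]1(C(F)(F)F)[C:5](c1ccco1)=[CH:8]2` is a bicyclic lactone with C1 and C6 as its bridgeheads. C6 carries a trifluoromethyl group and the carbonyl carbon C10, while C1 carries one hydrogen and the ring oxygen O3. Next to C6 stands C5, an alkene carbon that bears a furan ring, joined through the furan carbon adjacent to the furan oxygen. Three bridges of two atoms each link C1 and C6: the alkene pair C7 and C11, the alkene pair C8 and C5, and the lactone pair O3 and C10. Each pair of bridges closes a six-membered ring as drawn. The reaction as drawn is `O=[C:10]1[O:3][C@H:1]2[CH:7]=[CH:11][C@:6]1(C(F)(F)F)[C:5](c1ccco1)=[CH:8]2>>O=[C:10]=[O:3].FC(F)(F)[c:6]1[cH:11][cH:7][cH:1][cH:8][c:5]1-c1ccco1`. As drawn, from left to right, this step is a retro-Diels-Alder loss of carbon dioxide from the bicyclic adduct of a 2-pyrone and an alkyne. Two bonds break, C6-C10 and C1-O3, and both tie the lactone bridge to the bridgeheads. That bridge leaves as `O=[C:10]=[O:3]`, in which C10 holds two oxygens and O3-C10 rises to a double bond. The six carbons C1, C7, C11, C6, C5 and C8 form the new benzene ring of `FC(F)(F)[c:6]1[cH:11][cH:7][cH:1][cH:8][c:5]1-c1ccco1`, where C6 bears the trifluoromethyl group, its neighbour C5 bears the furan ring, and C1 bears only its hydrogen. Electronic energies in the gas phase, barriers from the reactant at its lowest located minimum; both levels on geometries from B3LYP-D3(BJ)/def2-SVP. The barrier of this step: 13.5 kcal/mol at B3LYP-D3(BJ)/def2-SVP; 18.9 kcal/mol at ωB97M-V/def2-TZVP; the move, +5.4 kcal/mol. Over 357 steps of the class, computed alike, that change has a median of +4.8 kcal/mol; its middle eight tenths run from +4.3 kcal/mol to +5.3 kcal/mol: this step lies over the upper end of that span. The barrier at ωB97M-V/def2-TZVP of a next step computed alike is estimated by its barrier at B3LYP-D3(BJ)/def2-SVP with the class's median added, give or take 0.5 kcal/mol: eight of ten or more of the counted steps lay inside. Left as it stands, this step's 13.5 kcal/mol at B3LYP-D3(BJ)/def2-SVP lies 5.4 kcal/mol from its barrier at ωB97M-V/def2-TZVP; the sum with the median, 18.3 kcal/mol, is 0.6 kcal/mol off, outside the allowance. This step is itself among the 357 steps counted.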